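`[N-:9]=[N+:4]=[O:7].COC(OC)/[CH:8]=[CH:1]/C>>COC(OC)[C@@H:8]1[O:7][N:4]=[N:9][C@H:1]1C`

`[N-:9]=[N+:4]=[O:7].C/[CH:1]=[CH:8]/CC#N>>C[C@H:1]1[N:9]=[N:4][O:7][C@@H:8]1CC#N`

Read from left to right, both reactions drawn here are of one class: each is a 1,3-dipolar cycloaddition of nitrous oxide to an alkene.

The two structures differ at one position, the group on C8: the dimethoxymethyl member carries there a carbon bearing one hydrogen and two methoxy groups, and the cyanomethyl member carries a methylene carbon bearing a cyano group. Everything else in the two drawings is the same. Nitrous oxide is a chain of three atoms, with N4 in the centre between the terminal atoms N9 and O7; as drawn, N4 has a formal positive charge and N9 a formal negative charge. The partner in each member is an alkene drawn trans, with the double bond C8-C1 and a methyl group on C1. In both members, two bonds form: O7-C8 and N9-C1. C8-C1 drops to a single bond, and O7-N4 drops to a single bond; no bond is drawn as broken outright. The changed group stands directly on C8, a reacting atom that gains a bond, and its own atoms neither gain nor lose a bond as drawn. Each product is a five-membered ring of O7, N4, N9, C1 and C8, with a double bond between N4 and N9.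

The zero of both barriers is the separated molecules; no structure is optimised anew in the solvent model: the geometries are the gas-phase ones; at 1.0 kcal/mol or less a gap counts as too close to call; the numbers compared are electronic energies at B3LYP-D3(BJ)/def2-SVP.

In the gas phase, the dimethoxymethyl member has a barrier of 23.1 kcal/mol and the cyanomethyl member one of 24.8 kcal/mol, a gap of 1.7 kcal/mol with the dimethoxymethyl member as the lower.

In a conductor-like polarizable continuum model of acetonitrile one finds a barrier of 23.5 kcal/mol for the dimethoxymethyl member and of 24.7 kcal/mol for the cyanomethyl member, a gap of 1.2 kcal/mol with the dimethoxymethyl member as the lower.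

Going from the gas phase to the conductor-like model of acetonitrile, the barrier of the dimethoxymethyl member moves by +0.4 kcal/mol, that of the cyanomethyl member by -0.1 kcal/mol: the gap (the cyanomethyl member's barrier less the dimethoxymethyl member's) goes from +1.7 kcal/mol to +1.2 kcal/mol and so moves by 0.5 kcal/mol.

With 214 pairs of 201 reactions of this class counted, by size, the median move is 0.4 kcal/mol for a barrier and 0.5 kcal/mol for a gap, and eight gaps of ten move by 1.0 kcal/mol or less; 120 of the pairs have a gap that is called in the gas phase: in the conductor-like model of acetonitrile the order is kept in 108 of these, turned round in none and too close to call in 12; the count takes in this pair too.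

If a further pair of this class is in question, the gap in the conductor-like model of acetonitrile is estimated as the gap in the gas phase, plus or minus 1.0 kcal/mol in eight cases of ten; a barrier by itself moves by 0.4 kcal/mol in the median, no further than a gap (0.5 kcal/mol); these numbers are on the change of medium alone, not on how true the continuum model is.

Worked on this pair: a move of 0.5 kcal/mol, within the allowance of 1.0 kcal/mol; the pair's order holds: the dimethoxymethyl member has the lower barrier in the gas phase and in the conductor-like model of acetonitrile.

How often such an estimate holds was counted on some computed cases of the class; for further cases it may hold less often.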